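What could the forecaster see, and what stayed hidden? It had the structures, the bonds marked to change, the level, the medium and the question, and it saw no number of the calculation. The step as drawn is `O=C[C:4]([CH:5]=[CH2:2])=[CH2:6].CN(C)C(=O)C[CH:7]=[O:1]>>CN(C)C(=O)C[C@H:7]1[CH2:2][CH:5]=[C:4](C=O)[CH2:6][O:1]1`.

As drawn, from left to right, this step is a hetero-Diels-Alder reaction of a diene with a heterodienophile.

Partner A is `[CH2:2]=[CH:5][C:4](=[CH2:6])C=O`, which bears C2, C4, C5 and C6, and partner B is `CN(C)C(=O)C[CH:7]=[O:1]`, which bears O1 and C7.

What can be read off the drawing? C4 carries the formyl group. C2 and C6 are the two methylene ends of the diene. C7 is the aldehyde carbon, bonded to O1 and to a methylene that leads on to the dimethylamide group. Two bonds form, C2-C7 and C6-O1, and the product holds a six-membered ring.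

What would a reader of structures alone have to work out? The forecaster reasoned that the formyl group made C6 the electrophilic end of the diene and that O1 should pair with it. It reasoned that C2 was the nucleophilic end and should pair with the electrophilic carbon C7. The forecaster thought that the carbon-carbon interaction was the stronger overlap and that the oxygen lone pair should engage late. It expected C6-O1 to stay the longer of the two forming bonds at the transition state. The forecaster reasoned that both partners were electron-poor and that the frontier-orbital gap should be wide. It expected the barrier to reflect that wide gap. The forecaster concluded that one bond fairly advanced and the other still long should place the transition state in a central position on the path.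

Each of these claims needs its own test, and an energy means little until its terms are fixed: the level is ωB97X-D/def2-TZVP//B3LYP-D3(BJ)/def2-SVP in the gas phase, the energies are given in electronic energy and a barrier is counted from the separated molecules, unless something else is named. The transition state computed for this step is the exo one.

Which frontier pairing has the narrower gap? The gap from the HOMO of partner B to the LUMO of partner A at B3LYP-D3(BJ)/def2-SVP, 4.5 eV, is smaller than the gap from the HOMO of partner A to the LUMO of partner B at B3LYP-D3(BJ)/def2-SVP, 5.9 eV.

What does it cost to bring the two molecules into their transition-state shapes? The electronic distortion energy of partner A at B3LYP-D3(BJ)/def2-SVP in the gas phase, 22.8 kcal/mol, is larger than that of partner B, 15.7 kcal/mol. Against that cost stands an electronic interaction energy of -25.2 kcal/mol between the two distorted partners at the transition state at B3LYP-D3(BJ)/def2-SVP in the gas phase.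

How high is the climb itself? The calculation puts it at a 21.2 kcal/mol barrier at ωB97X-D/def2-TZVP//B3LYP-D3(BJ)/def2-SVP in the gas phase, in electronic energy, above the separated molecules. The blind forecast of 27.0 kcal/mol for the barrier in electronic energy above the separated molecules at ωB97X-D/def2-TZVP//B3LYP-D3(BJ)/def2-SVP in the gas phase lies 5.8 kcal/mol over the calculated value.

And what lies at the far end of the step? Next comes a reaction energy of -32.2 kcal/mol at ωB97X-D/def2-TZVP//B3LYP-D3(BJ)/def2-SVP in the gas phase, in electronic energy, between the separate, relaxed molecules of the two sides.

A length at the transition state needs a yardstick, so what do the new bonds end at? The path closes with C2-C7 at 1.55 Å at the product end of the path and C6-O1 at 1.42 Å.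

And at the transition state? The optimised structure has C2-C7 at 2.10 Å at the transition state. The forecast of 2.10 Å for C2-C7 is exactly the calculated value and counts as a hit. The carbon-oxygen contact comes next, with C6-O1 at 1.98 Å. The forecast of 2.40 Å for C6-O1 is 0.42 Å longer than the calculated value.

Lengths alone leave open how much bonding is present, and that takes a further measure: charges are IAO charges and bond orders are Wiberg bond orders in the IAO basis, at B3LYP-D3(BJ)/def2-SVP.

Do the bonds change in separate stages? Along the path the bonds change in one stage, and along the path C2-C7 and C6-O1 change together.

What bonding does the structure hold at that point? The computed values include a C2-C7 bond order of 0.44 at the transition state and a C6-O1 bond order of 0.39. The diene chain carries a C2-C5 bond order of 1.47, a C5-C4 bond order of 1.33 and a C4-C6 bond order of 1.39. On the carbonyl of partner B there is a C7-O1 bond order of 1.43.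

How far have the new bonds come on their way? C2-C7 has covered 44% of the way to its product bond order, and C6-O1 has covered 40% of the way to its product bond order. The two forming bonds have made 42% of their change in bond order on average. The blind forecast that the transition state would be central holds: this is a central transition state.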